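`C[Si:2](C)(C)[C:1](C1CC1)=[O:7]`

Si2-O7 has to be made and Si2-C1 has to be broken, and you can read both off the reaction as drawn: `C[Si:2](C)(C)[C:1](C1CC1)=[O:7]>>C[Si:2](C)(C)[O:7][C:1]C1CC1`. The step drawn here, read from left to right, is a 1,2-shift of silicon from carbon to oxygen in an acylsilane.

Look at the left-hand molecule with me. What does C1 carry? It carries three groups: the silicon Si2, the oxygen O7 through a double bond, and a cyclopropyl group. There is no hydrogen on C1. And Si2? Beside C1 it bears three methyl groups, which makes it a trimethylsilyl group. O7 has C1 as its sole partner. What about the cyclopropyl group? It is a ring of three carbons, and the drawing leaves every one of its bonds unchanged. One carbon of that ring carries a hydrogen and the bond to C1, and the other two are methylene groups. You will also find no formal charge on any atom, on either side of the arrow.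

Now count the changes between these three labelled atoms. Si2-O7 forms, Si2-C1 breaks, and C1-O7 drops to a single bond. So one bond forms, one breaks, and one changes its order. What is new on the right-hand side? The product is a siloxycarbene. O7 now bridges Si2 and C1, Si2 has O7 as its fourth neighbour beside the three methyl groups, and C1 carries two bonds, one to O7 and one to the ring carbon.

Barriers from the reactant at its lowest located minimum, in electronic energy, in the gas phase, on geometries optimised at B3LYP-D3(BJ)/def2-SVP. Between M06-2X/def2-TZVP and ωB97M-V/def2-TZVP this step's barrier moves by -0.3 kcal/mol: from 28.7 kcal/mol to 28.4 kcal/mol. Eight of ten of the 43 steps of its class computed alike show a move between -0.5 kcal/mol and 0.0 kcal/mol, with a median of -0.2 kcal/mol: this step lies inside that span. A small median move, -0.2 kcal/mol: what counts on a next step of this class computed alike is the allowance, 0.3 kcal/mol around the barrier at M06-2X/def2-TZVP with the median added: it held in eight of ten or more of these steps. This step's own sum, 28.5 kcal/mol, misses its barrier at ωB97M-V/def2-TZVP by 0.1 kcal/mol: within the allowance; taken as it is, the barrier at M06-2X/def2-TZVP misses that at ωB97M-V/def2-TZVP by 0.3 kcal/mol; this step is itself among the 43 steps counted.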